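The aldehyde `CC(C)([CH:3]=[O:8])c1cccc(Cl)c1` has its carbonyl carbon C3 joined to a quaternary carbon that bears two methyl groups and a chlorophenyl ring, and C3 itself carries one hydrogen and the doubly bonded O8. In the other partner, `[CH3:6][OH:9]`, C6 carries three hydrogens, H6 among them, and the hydroxyl oxygen O9, which holds H9. The step as drawn is `[CH3:6][OH:9].CC(C)(c1cccc(Cl)c1)[CH:3]=[O:8]>>[CH2:6]=[O:9].CC(C)(c1cccc(Cl)c1)[CH2:3][OH:8]`. As drawn, from left to right, this step is an uncatalysed transfer of two hydrogens from an alcohol to a carbonyl group. H6 moves from C6 to C3, and H9 moves from O9 to O8. Thus H6-C6 and O9-H9 break, while H6-C3 and H9-O8 form. C6-O9 rises to a double bond and C3-O8 drops to a single bond. The aldehyde partner ends as `CC(C)(CO)c1cccc(Cl)c1`, and `C=O` is what remains of the other partner.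

The forecaster reasoned that the two transfers could share a single transition state with no charged intermediates, so the path should run in one stage. The forecaster reasoned that the lack of a catalyst on either partner would decide the height of the barrier. The forecaster thought the motion of H9 between the two oxygens would be the easy part, and that the change in O9-H9 would lead the change in H6-C3. The forecaster reasoned that the step would be somewhat uphill and that the motion of H6 would limit the rate, so the transition state should be central.

For the path itself, unless something else is named, an energy here is an electronic energy at B3LYP-D3(BJ)/def2-SVP in the gas phase, and a barrier is counted from the complex of the two partners. Throughout, the bond orders are of Wiberg's kind, in the IAO basis. Attention belongs on H6 and H9, the two atoms in transit. 2% into the stretch of the path in which the bonds change, the electronic energy at B3LYP-D3(BJ)/def2-SVP in the gas phase stands at 11.2 kcal/mol above the complex of the two partners; H6-C3 is 1.92 Å long (bond order 0.05), H9-O8 is 1.64 Å long (0.10), H6-C6 is 1.11 Å long (0.90), O9-H9 is 0.98 Å long (0.77).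

Where along the path does the transition state lie? The transition state comes at 49% of the stretch of the path in which the bonds change. That saddle point carries a 31.8 kcal/mol barrier in electronic energy above the complex of the two partners at B3LYP-D3(BJ)/def2-SVP in the gas phase. Beside it stands a 36.7 kcal/mol barrier in electronic energy above the complex of the two partners at ωB97M-V/def2-TZVP//B3LYP-D3(BJ)/def2-SVP in the gas phase. On the height, the blind forecast of 40.0 kcal/mol for the barrier in electronic energy above the complex of the two partners at B3LYP-D3(BJ)/def2-SVP in the gas phase lies 8.2 kcal/mol over the calculated value. H6-C3, H9-O8, H6-C6 and O9-H9 are about equally far along at the transition state. The blind forecast that the transition state would be central holds: judged by how far the bond changes have come, the transition state is central. The forecast that the path would run in one stage holds: the path runs in one stage.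

For O9-H9 and H6-C3, O9-H9 reaches half of its change at 48% of the stretch of the path in which the bonds change, and H6-C3 reaches half of its change at 49% of that stretch. The sequence: the blind forecast that O9-H9 would change before H6-C3 along the path stays open: the calculation does not settle it.

Then H6-C6 and O9-H9 deserve attention, the two bonds that break. 98% into the stretch of the path in which the bonds change, the electronic energy at B3LYP-D3(BJ)/def2-SVP in the gas phase stands at 15.7 kcal/mol above the complex of the two partners; H6-C3 is 1.11 Å long (bond order 0.88), H9-O8 is 0.98 Å long (0.77), H6-C6 is 1.89 Å long (0.06), O9-H9 is 1.67 Å long (0.09). The point at 98% of that stretch is not the path's end: its energy stands 7.8 kcal/mol above the minimum at the product end of the path. The calculation gives a reaction energy of 7.9 kcal/mol in electronic energy between the minima at the two ends of the path at B3LYP-D3(BJ)/def2-SVP in the gas phase.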